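First I want the bonds that change in this step: `[Au+:3]<-1(<-[CH:2]#[C:5]1CN[C:4](=[O:7])c1c([OH:6])c(nc(-c2cc(c(C)cc2)Br)n1)O)<-[P:1](C(C)C)(C(C)C)C(C)C>>[Au:3](/[CH:2]=[C:5]1\C[NH+]=[C:4](c2c([OH:6])c(nc(n2)-c2ccc(C)c(c2)Br)O)[O:7]1)<-[P:1](C(C)C)(C(C)C)C(C)C`. As drawn, C5-O7 forms while Au3-C5 breaks. What happens here is the attack of an amide oxygen on an alkyne bound to gold. At the start Au3 bears triisopropylphosphine. Gold also holds the alkyne side-on, through C2 and C5. I read the rest of the start. C2 carries a hydrogen and ends the alkyne. C5 joins a methylene carbon, which leads through the amide nitrogen to C4, and C4 carries O7. C4 sits on a pyrimidine ring, and the neighbouring ring carbon carries the hydroxyl group with H6. A second hydroxyl group and a phenyl ring with bromine and methyl groups sit on the same pyrimidine. Now the end. C5, the methylene carbon, the nitrogen, C4 and O7 make a five-membered ring. Gold sits on C2 and still holds phosphorus P1. The ring nitrogen carries a hydrogen. The system carries a single positive charge overall, and no counterion was included. A neural network potential named OrbMol v2 produced energies and structures. I keep those two facts in mind and turn to the forecast.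

The forecaster saw the drawing, the kind of step, the method and a note on the starting form, and no number. The forecaster pictured O7 closing a five-membered ring on the internal alkyne carbon C5, an exo closure that asked for only gentle bending of the alkyne. It judged the phosphine a strong donor whose bulk stayed clear of the forming ring, one that dulled the cationic gold a little yet held the vinyl gold product well. It took gold to slip toward the terminal carbon C2, which left positive character on C5 and made Au3-C5 the weak contact. It counted the hydrogen bond from the hydroxyl to O7 and the electron-poor pyrimidine as two small costs that pushed the barrier above that of a plain benzamide, though not far. It saw the product trade a carbon pi bond for a carbon-oxygen sigma bond and a gold-carbon sigma bond, with the charge spread over the oxazolinium ring, and it took the step to run downhill. It placed the saddle fairly early.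

Now the calculation. I start with the bond being made. At the transition state C5-O7 is 2.08 Å, in the product form 1.48 Å. On C5-O7 in the transition structure the forecaster gave 2.05 Å, which is 0.03 Å too short. Then the bond being lost. Au3-C5 moves from 2.33 Å through 2.75 Å at the transition state to 3.01 Å. The forecast of 2.70 Å for Au3-C5 at the transition state was 0.05 Å too short. Next I follow the gold on its other carbon. Au3-C2 runs from 2.26 Å through 2.12 Å at the transition state to 2.06 Å. The angle Au3-C2-C5 runs from 78° through 107° at the saddle to 125°. The angle P1-Au3-C2 is 177° in the transition state and 179° in the product form. I check the two bonds that carry the electrons. At the transition state C2-C5 stands at 1.25 Å; it is 1.22 Å in the reactant form and 1.31 Å in the product form. At the transition state O7-C4 stands at 1.25 Å; it is 1.23 Å in the reactant form and 1.30 Å in the product form. One contact remains. In the reactant form H6···O7 is 1.8 Å, at the saddle point 1.9 Å, in the product form 2.0 Å.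

Now the energies. OrbMol v2 imitates ωB97M-V/def2-TZVPD; a small network taught at this level on similar steps corrected the electronic energies. I set up my ladder. Gas-phase electronic energy is meant, measured from the first minimum. I read a climb of 17.9 kcal/mol to the saddle point. The path started from a single initial conformer. The forecast of 11.0 kcal/mol for the barrier proved 6.9 kcal/mol too low. The step ends 6.3 kcal/mol above its start. The guess for end minus start, -9.0 kcal/mol, ended up 15.3 kcal/mol too low. From the product form I read an activation barrier of 11.6 kcal/mol for the way back.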